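Look at the structures as drawn, and the two reactions are twins. With ethyl on nitrogen the reaction is `CC[N+:2](=[CH2:5])[O-:6].C[CH:9]=[CH2:8]>>CC[N:2]1[CH2:5][C@@H:9](C)[CH2:8][O:6]1`; with phenyl it is `c1ccc([N+:2](=[CH2:5])[O-:6])cc1.C[CH:9]=[CH2:8]>>C[C@@H:9]1[CH2:5][N:2](c2ccccc2)[O:6][CH2:8]1`. Each nitrone has C5 as a methylene end, N2 with a positive formal charge and O6 with a negative one. Propene brings C8, its methylene end, and C9, which carries the methyl group. Two bonds form: C5-C9 and O6-C8. The product is a ring of five atoms: N2, C5, C9, C8 and O6. The one thing that varies is the group on N2. N2 forms neither new bond, yet it stands next to both C5 and O6, the two nitrone atoms that do.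

From the structures the forecaster reasoned that the group on N2 would act through the electronic state of the nitrone. An ethyl group should leave the nitrone fairly reactive. A phenyl group should conjugate with the nitrone and stabilize the reactant. The forecaster argued that part of this conjugation would be given up at the transition state. The forecaster thought that phenyl would make the nitrone a poorer electron donor toward propene, and that this would raise the barrier. The forecaster concluded that the ethyl member would have the lower barrier and would stay below the phenyl member by a definite gap.

The setting, unless another is named: electronic energy, ωB97M-V/def2-TZVP//B3LYP-D3(BJ)/def2-SVP, the gas phase, with a barrier measured from the separated molecules. Now to the order of the two barriers: the blind forecast that the ethyl member would have the lower barrier does not hold: the barrier in electronic energy above the separated molecules at ωB97M-V/def2-TZVP//B3LYP-D3(BJ)/def2-SVP in the gas phase for the phenyl member, 11.3 kcal/mol, is lower than that for the ethyl member, 15.2 kcal/mol. The blind forecast of 2.5 kcal/mol for the gap by which the ethyl member would lie below the other, both barriers taken in electronic energy above the separated molecules at ωB97M-V/def2-TZVP//B3LYP-D3(BJ)/def2-SVP in the gas phase, came out 6.4 kcal/mol too large. Side by side, the barrier in electronic energy above the separated molecules at ωB97M-V/def2-TZVP//B3LYP-D3(BJ)/def2-SVP in the gas phase of the ethyl member lies 3.9 kcal/mol above that of the phenyl member.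

Next come the two transition states, each endo, each with the reacting atoms in a ring of five. A word on terms: by bond order is meant the Wiberg bond order in the IAO basis, by charge the IAO charge, at B3LYP-D3(BJ)/def2-SVP. For the position along the path, the transition state is early in both members. Take the two new bonds, C5-C9 and O6-C8, and the four atoms they join: the two members are about the same in the share of its change in bond order that C5-C9 has made, the share of its change in bond order that O6-C8 has made, the charge on C5, the charge on O6, the charge on C9 and the charge on C8, all at the transition state.

The step ends in the ring products `CCN1C[C@@H](C)CO1` and `C[C@H]1CON(c2ccccc2)C1`, and the reaction energy in electronic energy between the separate, relaxed molecules of the two sides at ωB97M-V/def2-TZVP//B3LYP-D3(BJ)/def2-SVP in the gas phase for the ethyl member, -33.4 kcal/mol, is higher than that for the phenyl member, -38.1 kcal/mol. A second look at the two barriers closes the comparison: the barrier in electronic energy above the separated molecules at B3LYP-D3(BJ)/def2-SVP in the gas phase for the ethyl member, 9.7 kcal/mol, is higher than that for the phenyl member, 5.4 kcal/mol.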